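`C[C:3](=O)[CH:5](C)C.[H]/N=[CH:7]\N`

What does this exchange between a ketone and an amidine look like along its path, and how high is its barrier?

Let us start from the drawing, since a good deal can be read off it. C3 is the carbonyl carbon of the ketone: it carries the oxygen, a methyl group and C5. C5 is the central carbon of an isopropyl group, so it bears two methyl groups and one hydrogen of its own. In the partner, C7 carries H7 and two nitrogens, one joined by a double bond and one by a single bond. Here is the reaction as drawn: `C[C:3](=O)[CH:5](C)C.[H]/N=[CH:7]\N>>C[CH2:5]C.[H]/N=[C:7](\N)[C:3](C)=O`.

Now compare the two sides atom by atom. On the right you find propane, with the former H7 on C5. C7 still has both nitrogens, and it now carries C3 with its oxygen and its methyl group. Two bonds form, C5-H7 and C3-C7. Two bonds break, C7-H7 and C5-C3. At the transition state the reacting atoms form a ring of four atoms: C3, C5, C7 and H7.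

Here is what one would expect from the structures alone. The forecaster reasoned, mistakenly, that the two nitrogens would push electron density onto C7 (the doubly bonded nitrogen withdraws density, and an amidine carbon is electron-poor), and it judged C3 to be the natural electrophile. The path was expected to begin with C7 approaching C3 and the C3-C7 bond building up. Next the forecaster expected C5-C3 to stretch, with C5 leaving as a poorly stabilized fragment. Only then should C5 reach back and pick up H7 from C7. The forecaster concluded that C5-C3 would change before C5-H7. The one saddle point should therefore sit late on the path, with the hydrogen transfer still largely to come. The forecaster reasoned that this separation of addition and hydrogen shift would give a path in two stages. The forecaster argued that the four-membered arrangement and the poorly stabilized C5 would set the height of the barrier.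

Let us turn to the calculation and walk along the path. You need two conventions for what comes. The first is for energies: barriers are counted from the complex of the two partners; unless something else is named they are given in electronic energy, in the gas phase, at B3LYP-D3(BJ)/def2-SVP. The second is for bonds: the bond orders are of Wiberg's kind, in the IAO basis and the charges are IAO charges.

Where on the path does the transition state lie? The transition state comes at 47% of the stretch of the path in which the bonds change. Take that structure and read its four bonds one by one. 47% into the stretch of the path in which the bonds change, the electronic energy at B3LYP-D3(BJ)/def2-SVP in the gas phase stands at 79.5 kcal/mol above the complex of the two partners; C5-H7 is 1.48 Å long (bond order 0.21), C3-C7 is 1.95 Å long (0.40), C7-H7 is 1.46 Å long (0.24), C5-C3 is 1.96 Å long (0.46).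

How high is the step as a whole? The calculation arrives at a barrier in electronic energy above the complex of the two partners at B3LYP-D3(BJ)/def2-SVP in the gas phase that comes to 79.5 kcal/mol. Beside it stands a barrier in electronic energy above the complex of the two partners at ωB97M-V/def2-TZVP//B3LYP-D3(BJ)/def2-SVP in the gas phase that comes to 83.5 kcal/mol. On the height, the blind forecast of 65.0 kcal/mol for the barrier in electronic energy above the complex of the two partners at B3LYP-D3(BJ)/def2-SVP in the gas phase was 14.5 kcal/mol too low. The blind forecast that the transition state would be late does not hold: judged by how far the bond changes have come, the transition state is central.

Which bonds have come furthest at that structure? C7-H7 is further along than C5-C3 at the transition state, and at the transition state, C5-C3 is further along than C5-H7.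

Do the bonds change together or one after the other? For that question, look at where each change passes its midpoint. C7-H7 is half changed at 40% of the stretch of the path in which the bonds change, and C5-C3 is half changed at 46% of that stretch. Of the two forming bonds, C3-C7 is half changed at 50% of that stretch, and C5-H7 is half changed at 55% of that stretch. The forecast that C3-C7 would build up first and H7 would leave C7 last does not hold: C7-H7 is the first to pass its midpoint. The blind forecast that C5-C3 would change before C5-H7 along the path has the numbers leaning its way: they put C5-C3 ahead, though not by enough on every measure for a firm call.

And what of the form of the path as a whole? The forecast that the path would run in two stages does not hold: the path has a single stage.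

Now move on along the path and read the same four bonds again at a point past the transition state. 99% into the stretch of the path in which the bonds change, the electronic energy at B3LYP-D3(BJ)/def2-SVP in the gas phase stands at 16.4 kcal/mol above the complex of the two partners; C5-H7 is 1.08 Å long (bond order 0.86), C3-C7 is 1.59 Å long (0.88), C7-H7 is 2.14 Å long (0.01), C5-C3 is 2.51 Å long (0.05). Keep in mind, the point at 99% of that stretch is not the path's end: its energy stands 20.9 kcal/mol above the minimum at the product end of the path. The step as a whole has a reaction energy in electronic energy between the minima at the two ends of the path at B3LYP-D3(BJ)/def2-SVP in the gas phase that comes to -4.5 kcal/mol.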